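Which bonds have to be made and broken in `CO[CH:2]=[C:9]=O.Fc1cc(F)cc([CH:4]=[O:3])c1>>CO[C@@H:2]1[C:9](=O)[O:3][C@H:4]1c1cc(F)cc(F)c1`?

Two new bonds have to be made, C2-C4 and C9-O3, and no pair of bonded atoms comes apart entirely. As drawn, from left to right, this step is a [2+2] cycloaddition of a ketene with a carbonyl compound to a beta-lactone.

Let us take the left side of the drawing one molecule at a time. The ketene `CO[CH:2]=[C:9]=O` has two cumulated double bonds, one between C2 and C9 and one between C9 and its unlabelled oxygen. C9 is the central carbon of that unit and bears no hydrogen. C2 is the outer carbon, and the methoxy group stands on it, joined through its oxygen. The other molecule, `[O:3]=[CH:4]c1cc(F)cc(F)c1`, is an aldehyde: C4 is the carbonyl carbon and O3 is the carbonyl oxygen. The aromatic ring stands on C4, and its two fluorines occupy the two positions meta to C4.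

On the right stands a single molecule, the beta-lactone `CO[C@@H:2]1[C:9](=O)[O:3][C@H:4]1c1cc(F)cc(F)c1`, whose ring has four members. The new bond C2-C4 joins the carbon of the ketene that bears the methoxy group to the former aldehyde carbon. The new bond C9-O3 makes O3 the ring oxygen of the lactone, and C9 becomes its carbonyl carbon. C2-C9 drops to a single bond. C4-O3 also drops to a single bond. C2 and C4 are the two stereocentres of the product, and the drawing fixes the configuration of each.

For both reaction energies the reactant side's energy is taken off the product side's: a difference between the separate, relaxed molecules of the two sides; geometries, harmonic frequencies and energies are all computed at B3LYP-D3(BJ)/def2-SVP in the gas phase; throughout this class two molecules become one; 298.15 K, every species an ideal gas at 1 atm. This step's reaction energy: -37.9 kcal/mol in electronic energy, -20.7 kcal/mol in free energy; the correction is +17.2 kcal/mol. The entropy term alone comes to +13.8 kcal/mol: the product is one molecule where two moved and turned freely, and that motion is now vibration; zero-point energy and thermal enthalpy make up the other +3.4 kcal/mol of the correction. Class aside, over 22,021 computed steps in which two molecules become one, none larger than 28 non-hydrogen atoms, the median of the corrections is +18.1 kcal/mol and four in five fall between +16.1 kcal/mol and +19.7 kcal/mol; where no class is known, add 18.1 kcal/mol to the electronic reaction energy and keep a margin of 2.0 kcal/mol. That margin comes from the classes counted, most of them cycloadditions, and does not hold for every class: many steps that join two molecules add only about 15 kcal/mol. Within the class, over 383 counted steps, the correction has its median at +18.2 kcal/mol; +17.1 kcal/mol to +19.0 kcal/mol holds four of five; this step's own correction lies inside that range. On a further step of the class the estimate of the reaction energy in free energy is its electronic reaction energy plus 18.2 kcal/mol, give or take 1.1 kcal/mol (how far that range reaches from its median); such a margin covers the correction alone and says nothing of how accurate either reaction energy is. Here the rule by the count of molecules yields -19.8 kcal/mol and the calculation -20.7 kcal/mol: a gap of 0.9 kcal/mol, inside that rule's margin of 2.0 kcal/mol. Worked with the class's median, -37.9 kcal/mol plus 18.2 kcal/mol comes to -19.7 kcal/mol, 1.0 kcal/mol from the computed -20.7 kcal/mol, inside the class's margin of 1.1 kcal/mol; on this step the rule by the count of molecules is the closer of the two.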